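What has to happen to the bonds when this molecule turns into its azine: `C[C:7]([CH3:8])=[CH:5][N-:4][N+:9]#[C:1]c1cccc([N+](=O)[O-])c1>>C[C:7](=[CH2:8])/[CH:5]=[N:4]\[N:9]=[CH:1]\c1cccc([N+](=O)[O-])c1`?

One bond has to be made, H8-C1, and one has to be broken, H8-C8. The step drawn here, read from left to right, is a [1,6] shift of hydrogen from a methyl group, cis to the dipole on the far carbon of the vinyl group, to the nitrile carbon of an N-vinyl nitrile imine, giving an azine. This shift is one of two rival steps of this nitrile imine, and this calculation does not show it to beat the other, ring closure to a 4H-pyrazole.

Let us take the reactant atom by atom. C8 is a methyl carbon on C7, and C7 carries a second methyl group as well. C7 is bonded to C5, which bears one hydrogen and is joined to N4. N4 carries a formal negative charge and N9 a formal positive one, and N9 is bonded to C1. C1 bears no hydrogen in the reactant, and its remaining bond goes to a benzene ring with a nitro group meta to C1.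

Now look at the product. The former H8 is bonded to C1, and C8 is a methylene end with two hydrogens. C8-C7 rises to a double bond, C7-C5 drops to a single bond, and C5-N4 rises to a double bond. N9-C1, triple in the reactant, is double in the product. N4 and N9 carry no formal charge in the product. As drawn, C7 and N9 stand on the same side of C5-N4, while N4 and the benzene ring stand on opposite sides of N9-C1.

The zero of every barrier is the reactant at its lowest located minimum; the structures are the gas-phase ones throughout, and a solvent model is laid on them in single-point calculations; all barriers rest on electronic energies from B3LYP-D3(BJ)/def2-SVP. This step's barrier is 24.9 kcal/mol in the gas phase and 24.5 kcal/mol in a conductor-like polarizable continuum model of toluene, a shift of -0.4 kcal/mol with the change of medium. Among the steps counted for the class, 99 in all, the shift of the barrier has -0.3 kcal/mol as its median and -0.5 kcal/mol to -0.1 kcal/mol as the span of eight in ten; this step belongs to those counted and lies within that span. As for a further step of this class, the barrier in the gas phase less 0.3 kcal/mol serves as the estimate of the one in the conductor-like model of toluene, the margin being 0.2 kcal/mol, the span's greatest distance from the median; the margin takes up the spread of the shift: how near a continuum model comes to a real solvent is another matter; at 0.2 kcal/mol the margin is over half of the median's 0.3 kcal/mol: the rule says which way the barrier shifts rather than how far. For the step at hand, 24.9 kcal/mol less 0.3 kcal/mol gives 24.6 kcal/mol, and the calculation in the conductor-like model of toluene has 24.5 kcal/mol, a distance of 0.1 kcal/mol, inside the margin; with nothing taken off the gap would be 0.4 kcal/mol.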